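`C[Se@:8](=[O:5])[CH2:1]/[CH:7]=[CH:6]/c1ccc(C(F)(F)F)cc1`

Let us start with what sits where on the board. Se8 carries a methyl group, the oxygen O5 and the methylene carbon C1. C1 is joined to C7, and C7 is double-bonded to C6. C6 carries a phenyl ring with a trifluoromethyl group opposite the point of attachment. We write the step out: `C[Se@:8](=[O:5])[CH2:1]/[CH:7]=[CH:6]/c1ccc(C(F)(F)F)cc1>>C[Se:8][O:5][C@H:6](c1ccc(C(F)(F)F)cc1)[CH:7]=[CH2:1]`.

The step drawn here, read from left to right, is a [2,3]-sigmatropic rearrangement of an allylic sulfoxide or selenoxide (the Mislow-Evans type).

Reading across the arrow, C6-O5 forms and C1-Se8 breaks. C7-C1 rises to a double bond, C6-C7 drops to a single bond and Se8-O5 drops to a single bond. At the transition state the reacting atoms form a ring of five atoms.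

The forecaster reasoned that this cyclic shift would carry little charge build-up. The forecaster expected the selenoxide oxygen to be quite nucleophilic and the weak C1-Se8 bond to break readily. It reasoned that forming C6-O5 at the aryl-bearing carbon would be more demanding than at an unsubstituted end. The forecaster concluded that the aryl terminus should raise the barrier somewhat.

For the overall energy, the forecaster argued that a strong carbon-oxygen bond and a selenium-oxygen single bond would replace a weak carbon-selenium bond and a semipolar selenium-oxygen double bond. It expected the conjugation between alkene and ring to be lost, and that loss should offset part of the gain. The forecaster judged that the step should run downhill.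

Now we need energies. Unless something else is named, barriers are counted from the reactant at its lowest located minimum and given in electronic energy, in the gas phase, at ωB97M-V/def2-TZVP//B3LYP-D3(BJ)/def2-SVP. The calculation gives a barrier of 16.3 kcal/mol above the reactant at its lowest located minimum, in electronic energy at ωB97M-V/def2-TZVP//B3LYP-D3(BJ)/def2-SVP in the gas phase. The blind forecast of 20.0 kcal/mol for the barrier in electronic energy above the reactant at its lowest located minimum at ωB97M-V/def2-TZVP//B3LYP-D3(BJ)/def2-SVP in the gas phase turned out 3.7 kcal/mol too high.

Let us take the kinds of energy one at a time, starting from that bare electronic energy. Next on the board stands a barrier of 15.7 kcal/mol above the reactant at its lowest located minimum, in electronic energy with zero-point energy at ωB97M-V/def2-TZVP//B3LYP-D3(BJ)/def2-SVP in the gas phase. The enthalpy of activation is the heat content of the saddle point minus that of the reactant, with vibrational and thermal terms included. Here we write a barrier of 15.4 kcal/mol above the reactant at its lowest located minimum, in enthalpy at ωB97M-V/def2-TZVP//B3LYP-D3(BJ)/def2-SVP in the gas phase. Free energy comes next, with a barrier of 16.3 kcal/mol above the reactant at its lowest located minimum, in free energy (harmonic, 1 atm) at ωB97M-V/def2-TZVP//B3LYP-D3(BJ)/def2-SVP in the gas phase. Treating the low modes gives a barrier of 16.1 kcal/mol above the reactant at its lowest located minimum, in free energy (low modes after Grimme, 1 atm) at ωB97M-V/def2-TZVP//B3LYP-D3(BJ)/def2-SVP in the gas phase. Switching the standard state, we have a barrier of 16.3 kcal/mol above the reactant at its lowest located minimum, in free energy (harmonic, 1 M) at ωB97M-V/def2-TZVP//B3LYP-D3(BJ)/def2-SVP in the gas phase. Its partner on the board is a barrier of 16.1 kcal/mol above the reactant at its lowest located minimum, in free energy (low modes after Grimme, 1 M) at ωB97M-V/def2-TZVP//B3LYP-D3(BJ)/def2-SVP in the gas phase.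

Now the level of theory. Keeping the structures of the saddle point and of the minima on both sides as B3LYP-D3(BJ)/def2-SVP gave them, the barrier in electronic energy above the reactant at its lowest located minimum in the gas phase is 8.3 kcal/mol at B3LYP-D3(BJ)/def2-SVP, 9.6 kcal/mol at B3LYP/6-31G(d), 14.3 kcal/mol at PBE0-D3(BJ)/def2-TZVP, 18.0 kcal/mol at ωB97X-D/def2-TZVP and 16.3 kcal/mol at ωB97M-V/def2-TZVP. Taking the three shifts in turn, with B3LYP-D3(BJ)/def2-SVP as the reference, B3LYP/6-31G(d)//B3LYP-D3(BJ)/def2-SVP gives a barrier, counted from the reactant at its lowest located minimum, that is 1.3 kcal/mol higher, in electronic energy in the gas phase. Next, with B3LYP-D3(BJ)/def2-SVP as the reference, PBE0-D3(BJ)/def2-TZVP//B3LYP-D3(BJ)/def2-SVP gives a barrier, counted from the reactant at its lowest located minimum, that is 6.0 kcal/mol higher, in electronic energy in the gas phase. And with B3LYP-D3(BJ)/def2-SVP as the reference, ωB97X-D/def2-TZVP//B3LYP-D3(BJ)/def2-SVP gives a barrier, counted from the reactant at its lowest located minimum, that is 9.7 kcal/mol higher, in electronic energy in the gas phase.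

Where does the step lead? The path closes with a reaction energy of -12.5 kcal/mol between the minima at the two ends of the path, in electronic energy at ωB97M-V/def2-TZVP//B3LYP-D3(BJ)/def2-SVP in the gas phase. We also write a reaction energy of -13.8 kcal/mol between the minima at the two ends of the path, in electronic energy at B3LYP-D3(BJ)/def2-SVP in the gas phase. The board carries a reaction energy of -12.6 kcal/mol between the reactant and the product, each at its lowest located minimum, in electronic energy at ωB97M-V/def2-TZVP//B3LYP-D3(BJ)/def2-SVP in the gas phase. The blind forecast of -8.0 kcal/mol for the reaction energy in electronic energy between the reactant and the product, each at its lowest located minimum at ωB97M-V/def2-TZVP//B3LYP-D3(BJ)/def2-SVP in the gas phase turned out 4.6 kcal/mol too high.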